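The question: how high is the barrier of the step `CC(=O)c1cccc([C:6]#[N+:8][S-:2])c1.CO[CH:7]=[CH2:1]>>CO[C@H:7]1[C:6](c2cccc(C(C)=O)c2)=[N:8][S:2][CH2:1]1` at each level of theory when all of them use the same optimised structures?

Two bonds have to be made, C6-C7 and S2-C1. The nitrile carbon C6 bonds to C7, the carbon that bears the methoxy group, and the terminal sulfur S2 bonds to the methylene end C1. No bond has to be broken outright: C7-C1 drops to a single bond, and C6-N8, drawn as a triple bond on the left, stands as a double bond on the right. The formal plus on N8 and the formal minus on S2 are gone in the product. C6 keeps the aryl ring with its acetyl group, and C7 keeps the methoxy group. Atoms C1, S2, N8, C6 and C7 make up the five-membered ring of the product. As drawn, from left to right, this step is a 1,3-dipolar cycloaddition of a nitrile sulfide to an alkene.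

The saddle point and the minima on both sides were optimised at B3LYP-D3(BJ)/def2-SVP, and every other level is a single point on those geometries. Two things remain open. What does each other level do to the barrier, set against the geometry's own level? And what are the barriers and the reaction energies themselves? Barriers are counted from the separated molecules; unless something else is named they are given in electronic energy, in the gas phase, at B3LYP-D3(BJ)/def2-SVP.

The five other levels are taken by name, one functional after another and, within a functional, one basis set after another. The series opens with the two single points whose functional carries the name of the geometry's own level. For the first of them, set against B3LYP-D3(BJ)/def2-SVP, B3LYP/6-31G(d)//B3LYP-D3(BJ)/def2-SVP raises the barrier, counted from the separated molecules, by 9.5 kcal/mol, both in electronic energy in the gas phase. The same functional name with the other basis set comes next, and set against B3LYP-D3(BJ)/def2-SVP, B3LYP/def2-SVP//B3LYP-D3(BJ)/def2-SVP raises the barrier, counted from the separated molecules, by 9.4 kcal/mol, both in electronic energy in the gas phase. Now the second functional, again with two basis sets. Set against B3LYP-D3(BJ)/def2-SVP, M06-2X/6-31G(d)//B3LYP-D3(BJ)/def2-SVP raises the barrier, counted from the separated molecules, by 4.2 kcal/mol, both in electronic energy in the gas phase. Set against B3LYP-D3(BJ)/def2-SVP, M06-2X/def2-TZVP//B3LYP-D3(BJ)/def2-SVP raises the barrier, counted from the separated molecules, by 7.1 kcal/mol, both in electronic energy in the gas phase. The third functional appears with one basis set, and set against B3LYP-D3(BJ)/def2-SVP, ωB97X-D/def2-TZVP//B3LYP-D3(BJ)/def2-SVP raises the barrier, counted from the separated molecules, by 7.3 kcal/mol, both in electronic energy in the gas phase.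

With each shift in hand, how high is the barrier itself at every level? In the order of the series, headed by the geometry's own level, the barrier in electronic energy above the separated molecules in the gas phase, always with the saddle point and the minima on both sides as optimised at B3LYP-D3(BJ)/def2-SVP, comes to 7.1 kcal/mol at B3LYP-D3(BJ)/def2-SVP, 16.5 kcal/mol at B3LYP/6-31G(d), 16.4 kcal/mol at B3LYP/def2-SVP, 11.3 kcal/mol at M06-2X/6-31G(d), 14.1 kcal/mol at M06-2X/def2-TZVP and 14.4 kcal/mol at ωB97X-D/def2-TZVP.

What separates the product ring from the two reactants in energy, level by level? The series starts from its reference value, a reaction energy of -41.0 kcal/mol in electronic energy between the separate, relaxed molecules of the two sides at B3LYP-D3(BJ)/def2-SVP in the gas phase. The two single points of the first functional name give a reaction energy of -32.6 kcal/mol in electronic energy between the separate, relaxed molecules of the two sides at B3LYP/6-31G(d)//B3LYP-D3(BJ)/def2-SVP in the gas phase and a reaction energy of -31.2 kcal/mol in electronic energy between the separate, relaxed molecules of the two sides at B3LYP/def2-SVP//B3LYP-D3(BJ)/def2-SVP in the gas phase. For the second functional the pair is a reaction energy of -46.8 kcal/mol in electronic energy between the separate, relaxed molecules of the two sides at M06-2X/6-31G(d)//B3LYP-D3(BJ)/def2-SVP in the gas phase and a reaction energy of -42.5 kcal/mol in electronic energy between the separate, relaxed molecules of the two sides at M06-2X/def2-TZVP//B3LYP-D3(BJ)/def2-SVP in the gas phase. The third functional, with its one basis set, closes the series with a reaction energy of -44.6 kcal/mol in electronic energy between the separate, relaxed molecules of the two sides at ωB97X-D/def2-TZVP//B3LYP-D3(BJ)/def2-SVP in the gas phase.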